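`O=[c:7]1[o:2][n:5][c:4](-[c:6]2cccc(Cl)c2)[o:3]1`

Start with what you can read off the drawing. The five-membered ring holds C7, O2, N5, C4 and O3. C7 carries the carbonyl oxygen and sits between O2 and O3. N5 is bonded to O2 and C4, and C4 bears the aryl ring through C6, with a chlorine meta to C6. Here is the step as drawn: `O=[c:7]1[o:2][n:5][c:4](-[c:6]2cccc(Cl)c2)[o:3]1>>O=[C:7]=[O:2].Clc1ccc[c:6]([N:5]=[C:4]=[O:3])c1`. The step drawn here, read from left to right, is a loss of carbon dioxide from a dioxazolone to an isocyanate (the Lossen type). Three bonds break, N5-O2, C7-O3 and C6-C4, and one forms, C6-N5. The C7 unit leaves as carbon dioxide and takes O2 with it, while O3 stays on C4. The aryl ring ends up on N5.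

What would you expect from the structures alone? The forecaster reasoned that N5-O2 was the weakest link of the ring, and that it would stretch first. The aryl shift from C4 to N5 should then lag behind, with C6-C4 only slightly loosened at the transition state. The forecaster expected that lag to be so strong that the path would run in two stages inside one step. The forecaster judged that the transition state would be central, roughly midway along the leading coordinate. The forecaster also estimated a barrier from the cost of opening the ring against the release of carbon dioxide.

Now follow the path from the reactant end. Barriers are counted from the minimum at the reactant end of the path; unless something else is named they are given in electronic energy, in the gas phase, at B3LYP-D3(BJ)/def2-SVP. Bond orders are Wiberg bond orders in the IAO basis. Keep your eye on C6-N5 and N5-O2: at 2% of the stretch of the path in which the bonds change the electronic energy at B3LYP-D3(BJ)/def2-SVP in the gas phase is 12.1 kcal/mol above the minimum at the reactant end of the path, with C6-N5 at 2.40 Å (bond order 0.01), C6-C4 at 1.50 Å (0.99), N5-O2 at 1.46 Å (0.95), C7-O3 at 1.53 Å (0.82).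

Where does the transition state lie? The transition state comes at 36% of the stretch of the path in which the bonds change. The blind forecast that the transition state would be central holds: judged by how far the bond changes have come at the transition state, 45% on average (under 40% early, over 60% late), the transition state is central; the per cent of the stretch says where it lies on the way, which is another measure.

How high is the climb? The calculation gives a barrier in electronic energy above the minimum at the reactant end of the path at ωB97M-V/def2-TZVP//B3LYP-D3(BJ)/def2-SVP in the gas phase that comes to 45.1 kcal/mol. Beside it stands a barrier in electronic energy above the minimum at the reactant end of the path at B3LYP-D3(BJ)/def2-SVP in the gas phase that comes to 42.4 kcal/mol. The blind forecast of 33.0 kcal/mol for the barrier in electronic energy above the minimum at the reactant end of the path at B3LYP-D3(BJ)/def2-SVP in the gas phase was 9.4 kcal/mol too low.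

Do the bonds change together or one after the other? The blind forecast that N5-O2 would change before C6-C4 along the path holds: along the path C6-C4 lags behind N5-O2. In numbers, N5-O2 reaches half of its change at 30% of the stretch of the path in which the bonds change, and C6-C4 reaches half of its change at 61% of that stretch. For the carbon dioxide unit, along the path C7-O3 changes before C6-C4.

And the shape of the path? The blind forecast that the path would run in two stages does not hold: the path has a single stage.

Turn now to C6-N5 and C6-C4: at 76% of the stretch of the path in which the bonds change the electronic energy at B3LYP-D3(BJ)/def2-SVP in the gas phase is 4.9 kcal/mol above the minimum at the reactant end of the path, with C6-N5 at 1.58 Å (bond order 0.78), C6-C4 at 1.80 Å (0.27), N5-O2 at 2.54 Å (0.00), C7-O3 at 2.50 Å (0.02). At 76% of that stretch the path is not yet at its end: the energy there lies 51.3 kcal/mol above the minimum at the product end of the path. The step ends with a reaction energy of -46.4 kcal/mol in electronic energy between the minima at the two ends of the path at B3LYP-D3(BJ)/def2-SVP in the gas phase.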